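Which bonds change between the labelled atoms in `C[C:8]#[N+:2][CH-:1]/[C:9](C)=[N:5]/c1ccc(F)cc1>>C[c:8]1[n:2][cH:1][c:9](C)[n:5]1-c1ccc(F)cc1`, what barrier does this step carry in two kinds of calculation, and what is to be allowed for on a next step of its class?

C8 carries a methyl group and is joined to N2 by a triple bond. N2 carries the formal positive charge, and its other neighbour is C1. C1 bears one hydrogen and the formal negative charge, and it links N2 to C9. C9 carries the second methyl group and is joined to N5 by a double bond. N5 bears a para-fluorophenyl group, with the fluorine opposite the ring carbon attached to N5.

As drawn, from left to right, this step is a ring closure of a C-imidoyl nitrile ylide to an imidazole.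

The reactant is an open chain through C8, N2, C1, C9 and N5, and its two ends are C8 and N5. One bond forms: C8-N5 joins these two ends and closes the ring. As drawn, the other three changes are changes of order, and they are read from a Kekulé form of the product. C8-N2 goes from the triple bond of the reactant to a double bond. C1-C9 rises to a double bond. C9-N5 drops to a single bond.

New in the product is the five-membered imidazole ring. N5 now bears C8, C9 and the para-fluorophenyl group. C8 bears its methyl group, N2 and N5; C9 bears its methyl group, C1 and N5; C1 keeps its hydrogen. The formal charges on N2 and C1 are gone.

Both barriers are electronic energies in the gas phase, counted from the reactant at its lowest located minimum, on geometries from B3LYP-D3(BJ)/def2-SVP. 2.6 kcal/mol at B3LYP/def2-SVP, 1.4 kcal/mol at B3LYP-D3(BJ)/def2-SVP: this step's barrier moves by -1.2 kcal/mol between the two. The class's own record, 40 steps computed alike: a median move of -0.9 kcal/mol, eight of ten from -1.3 kcal/mol to 0.0 kcal/mol: this step lies inside that span. What to allow for on a next step of this class computed alike: 0.9 kcal/mol around the barrier at B3LYP/def2-SVP with the class's median added, as in eight of ten or more of these steps. On this step itself 2.6 kcal/mol with the median added gives 1.7 kcal/mol, 0.3 kcal/mol from the 1.4 kcal/mol at B3LYP-D3(BJ)/def2-SVP: within that allowance; with nothing added the two barriers lie 1.2 kcal/mol apart; this step is one of the 40 steps counted.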